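`N#C[c:5]1[cH:6][cH:8]o[cH:2]1.O=[N+]([O-])[CH:4]=[CH2:9]`

Which groups sit on or next to the reacting atoms? A nitro group sits on C4, and a cyano group sits on C5, the neighbour of the reacting carbon C2, in `N#C[c:5]1[cH:6][cH:8]o[cH:2]1.O=[N+]([O-])[CH:4]=[CH2:9]>>N#C[C:5]1=[CH:6][C@@H:8]2O[C@H:2]1[C@@H:4]([N+](=O)[O-])[CH2:9]2`.

The step drawn here, read from left to right, is a Diels-Alder reaction.

What are the molecules on each side? On the left stand a furan, `N#C[c:5]1[cH:6][cH:8]o[cH:2]1`, a five-membered ring with its oxygen between C2 and C8, and nitroethene, `[CH2:9]=[CH:4][N+](=O)[O-]`, with C9 as its methylene end. On the right stands one bicyclic molecule, `N#C[C:5]1=[CH:6][C@H:8]2[CH2:9][C@H:4]([N+](=O)[O-])[C@@H:2]1O2`: a six-membered carbon ring running through C2, C5, C6, C8, C9 and C4, with the oxygen as a bridge between C2 and C8.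

Which bonds are new, and which are gone? C8-C9 forms and C2-C4 forms. No pair of bonded atoms comes apart. C8-C6 drops to a single bond, C5-C2 drops to a single bond and C9-C4 drops to a single bond, while C6-C5 rises to a double bond.

What surrounds the reacting atoms on the right? C4 bears the nitro group and one hydrogen and stands next to C2. C2 and C8 each bear one hydrogen and the bridging oxygen. C9 is a methylene link between C4 and C8. C2, C4 and C8 are drawn as stereocentres.

The geometries come from B3LYP-D3(BJ)/def2-SVP and stay the same at both levels; all energies are electronic energies in the gas phase; by reaction energy is meant the difference between the separate, relaxed molecules of the two sides.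

The reaction energy of this step is -11.8 kcal/mol at B3LYP-D3(BJ)/def2-SVP, -6.9 kcal/mol at B3LYP-D3(BJ)/def2-TZVP; the shift is +4.9 kcal/mol.

Within the class, over 4,069 counted steps, the median shift is +7.6 kcal/mol, with eight of ten between +5.0 kcal/mol and +8.9 kcal/mol; this step, one of those counted, lies under that span.

On a further step of the class, its reaction energy at B3LYP-D3(BJ)/def2-SVP plus 7.6 kcal/mol stands for the one at B3LYP-D3(BJ)/def2-TZVP, allowing 2.6 kcal/mol, as far as that span reaches from the median; it is the shift's spread that the margin measures: how near either level comes to the true value is another matter.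

Applied to this step, the rule turns -11.8 kcal/mol into -4.2 kcal/mol (plus 7.6 kcal/mol); the value computed at B3LYP-D3(BJ)/def2-TZVP is -6.9 kcal/mol; the difference, 2.7 kcal/mol, is outside the margin.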